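What has to be made and broken in `COC[C@@]1(C(=O)OC)C[C@H:7]2[C:6](=O)[O:1][C@@H:8]1[CH:4]=[CH:2]2>>O=[C:6]=[O:1].COC[C@@]1(C(=O)OC)C[CH:7]=[CH:2][CH:4]=[CH:8]1`? C7-C6 breaks and C8-O1 breaks, and these are the two bonds drawn as lost. C6 and O1 leave with the second oxygen on C6 as carbon dioxide, and O1-C6 rises to a double bond. In the ring left behind, C7-C2 rises to a double bond, C4-C8 rises to a double bond, and C2-C4 drops to a single bond. The remaining product, `COC[C@]1(C(=O)OC)C=CC=CC1`, is a six-membered ring. One of its carbons carries the ester group and the methoxymethyl group, and neither group changes its bonds in the drawing.

As drawn, from left to right, this step is a retro-Diels-Alder loss of carbon dioxide from the bicyclic adduct of a 2-pyrone and an alkene.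

A careful reader now asks what "the barrier" of this saddle point means. Which kind of energy is meant, counted from which point, and by which method? How high is the saddle point on that definition? Does the number stay put when the method changes and the structures do not?

The definition comes first: energies are given in electronic energy at ωB97M-V/def2-TZVP//B3LYP-D3(BJ)/def2-SVP in the gas phase, unless something else is named, and a barrier is counted from the reactant at its lowest located minimum. The step then has to cross a 42.6 kcal/mol barrier in electronic energy above the reactant at its lowest located minimum at ωB97M-V/def2-TZVP//B3LYP-D3(BJ)/def2-SVP in the gas phase.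

One figure from one method invites the next demand: what do other methods say of the very same structures? With the saddle point and the minima on both sides kept as optimised at B3LYP-D3(BJ)/def2-SVP, the barrier in electronic energy above the reactant at its lowest located minimum in the gas phase comes to 34.3 kcal/mol at B3LYP-D3(BJ)/def2-SVP, 39.8 kcal/mol at PBE0-D3(BJ)/def2-SVP, 39.2 kcal/mol at ωB97X-D/6-311+G(d,p), 40.0 kcal/mol at ωB97X-D/def2-TZVP and 42.6 kcal/mol at ωB97M-V/def2-TZVP.

Each of these figures can be held against the method that produced the geometries, one comparison at a time. What does the first comparison give? Going from B3LYP-D3(BJ)/def2-SVP to PBE0-D3(BJ)/def2-SVP//B3LYP-D3(BJ)/def2-SVP, in electronic energy in the gas phase, raises the barrier, counted from the reactant at its lowest located minimum, by 5.5 kcal/mol. What of the next method along? Going from B3LYP-D3(BJ)/def2-SVP to ωB97X-D/6-311+G(d,p)//B3LYP-D3(BJ)/def2-SVP, in electronic energy in the gas phase, raises the barrier, counted from the reactant at its lowest located minimum, by 4.9 kcal/mol. And the remaining comparison of this kind? Going from B3LYP-D3(BJ)/def2-SVP to ωB97X-D/def2-TZVP//B3LYP-D3(BJ)/def2-SVP, in electronic energy in the gas phase, raises the barrier, counted from the reactant at its lowest located minimum, by 5.7 kcal/mol.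

One question remains open: where does the step lead once the saddle point is passed, measured from minimum to minimum?

The step shows a -7.3 kcal/mol reaction energy in electronic energy between the minima at the two ends of the path at B3LYP-D3(BJ)/def2-SVP in the gas phase.

It carries a -4.7 kcal/mol reaction energy in electronic energy between the minima at the two ends of the path at ωB97M-V/def2-TZVP//B3LYP-D3(BJ)/def2-SVP in the gas phase.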